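`C[O:4][CH2:1][C:2](C)(N)[CH3:6]`

C1 is a methylene carbon that carries a methoxy group through O4. Its neighbour C2 carries an amino group, a methyl group and a second methyl group whose carbon is C6. The step as drawn is `C[O:4][CH2:1][C:2](C)(N)[CH3:6]>>C[O:4][C@:2](C)(N)[CH2:1][CH3:6]`. Two bonds form, C1-C6 and C2-O4. Two bonds break, C2-C6 and C1-O4. The methoxy group and the C6 methyl group trade carbons, and the reacting atoms form a ring of four atoms at the transition state.

What should such an exchange cost, and how should it run? The forecaster reasoned that two sigma bonds would have to be stretched at once. It reasoned that a four-membered array of atoms would have to be crossed as well, and it judged that this cost would set the barrier. The forecaster argued that O4 could bridge both carbons through its lone pairs. It thought the methyl group would bridge poorly. The forecaster expected C2-O4 to form while C1-O4 was still largely intact, and it expected C2-C6 to break only after that. The forecaster concluded that the path would run in two stages. It expected a central transition state because both partial bridges would have to coexist there. The forecaster reasoned that reactant and product would be of similar stability.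

Now to the calculation. What follows is electronic energy at B3LYP-D3(BJ)/def2-SVP in the gas phase wherever nothing else is named, with each barrier counted from the minimum at the reactant end of the path. By bond order is meant the Wiberg bond order in the IAO basis, by charge the IAO charge.

Where on the path does the transition state lie? The transition state lies at 35% of the stretch of the path in which the bonds change. The atoms to watch at this point are C6 and O4: 35% into the stretch of the path in which the bonds change, the electronic energy at B3LYP-D3(BJ)/def2-SVP in the gas phase stands at 85.0 kcal/mol above the minimum at the reactant end of the path; C1-C6 is 2.04 Å long (bond order 0.45), C2-O4 is 2.42 Å long (0.08), C2-C6 is 2.24 Å long (0.26), C1-O4 is 1.96 Å long (0.33). On how the transition state stands between the two ends, the blind forecast that the transition state would be central holds: judged by how far the bond changes have come at the transition state, 48% on average (under 40% early, over 60% late), the transition state is central; the per cent of the stretch says where it lies on the way, which is another measure.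

How high is the barrier? The calculation gives a barrier in electronic energy above the minimum at the reactant end of the path at ωB97M-V/def2-TZVP//B3LYP-D3(BJ)/def2-SVP in the gas phase that comes to 88.6 kcal/mol. Beside it stands a barrier in electronic energy above the minimum at the reactant end of the path at B3LYP-D3(BJ)/def2-SVP in the gas phase that comes to 85.0 kcal/mol. The blind forecast of 60.0 kcal/mol for the barrier in electronic energy above the minimum at the reactant end of the path at B3LYP-D3(BJ)/def2-SVP in the gas phase was 25.0 kcal/mol too low.

Do the four bonds change together or one after the other? The blind forecast that the path would run in two stages does not hold: the path runs in one stage.

Which bond moves ahead of which? The forecast that C2-O4 would change before C2-C6 along the path does not hold: along the path C2-C6 changes before C2-O4. For the oxygen, along the path C1-O4 changes before C2-O4. For the new carbon-carbon bond, along the path C1-C6 changes before C2-O4. On the two bonds that break, C2-C6 reaches half of its change at 25% of the stretch of the path in which the bonds change, and C1-O4 reaches half of its change at 28% of that stretch. On the two bonds that form, C1-C6 reaches half of its change at 38% of that stretch, and C2-O4 reaches half of its change at 71% of that stretch.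

What remains at the far side of the stretch? The atoms to look at are C2 and O4: 99% into the stretch of the path in which the bonds change, the electronic energy at B3LYP-D3(BJ)/def2-SVP in the gas phase stands at 12.6 kcal/mol above the minimum at the reactant end of the path; C1-C6 is 1.52 Å long (bond order 1.02), C2-O4 is 1.74 Å long (0.71), C2-C6 is 2.57 Å long (0.00), C1-O4 is 2.39 Å long (0.01). The point at 99% of that stretch is not the path's end: its energy stands 19.2 kcal/mol above the minimum at the product end of the path. The step has a reaction energy in electronic energy between the minima at the two ends of the path at B3LYP-D3(BJ)/def2-SVP in the gas phase that comes to -6.6 kcal/mol. At this level the step is more downhill than the forecast of similar stability for reactant and product suggested.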